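`CC(=O)c1ccc([C:2](=[O:6])[CH:3]=[C:9]=[O:4])cc1.[CH2:8]=[O:7]`

The forecaster pictured a four-atom chain running from O6 through C2 and C3 to C9 in the left-hand molecule of `CC(=O)c1ccc([C:2](=[O:6])[CH:3]=[C:9]=[O:4])cc1.[CH2:8]=[O:7]>>CC(=O)c1ccc([C:2]2=[CH:3][C:9](=[O:4])[O:7][CH2:8][O:6]2)cc1`, closing on the carbon-oxygen double bond of the right-hand molecule. As drawn, from left to right, this step is a [4+2] cycloaddition of an alpha-oxoketene with a carbonyl compound to a 1,3-dioxin-4-one. Partner A is `CC(=O)c1ccc([C:2](=[O:6])[CH:3]=[C:9]=[O:4])cc1`, which bears C2, C3, O4, O6 and C9, and partner B is `[CH2:8]=[O:7]`, which bears O7 and C8. The product carries a six-membered ring with two oxygen atoms in it. Two bonds form, O6-C8 and C9-O7. C2-C3 rises to a double bond, and O6-C2, C3-C9 and C8-O7 each drop to a single bond.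

The forecaster judged C9 to be the most electrophilic site of partner A. It reasoned that a lone pair on O7 could attack that carbon directly. C9-O7 should therefore run well ahead and stand substantially formed at the saddle point. O6 should be only a weak nucleophile, and C8 should turn electrophilic enough only as O7 gives electron density to C9. O6-C8 would then lag far behind. The forecaster expected a low barrier because partner A should be highly reactive toward carbonyl partners and partner B should be small and electrophilic. The forecaster expected an early transition state as well, with one bond partly made and the other barely begun.

The energies come next, and what follows is electronic energy at PBE0-D3(BJ)/def2-TZVP on geometries from B3LYP-D3(BJ)/def2-SVP in the gas phase wherever nothing else is named, with each barrier counted from the separated molecules. The saddle point between the two sides of the reaction carries a single imaginary frequency of 151i cm-1. Of the stretching of the two forming bonds in the imaginary mode, C9-O7 makes up 72%. The height of this saddle point can be counted from two starting points. The calculation gives a 5.4 kcal/mol barrier in electronic energy above the complex of the two partners at PBE0-D3(BJ)/def2-TZVP//B3LYP-D3(BJ)/def2-SVP in the gas phase. The other starting point yields a 0.9 kcal/mol barrier in electronic energy above the separated molecules at PBE0-D3(BJ)/def2-TZVP//B3LYP-D3(BJ)/def2-SVP in the gas phase. The blind forecast of 13.0 kcal/mol for the barrier in electronic energy above the separated molecules at PBE0-D3(BJ)/def2-TZVP//B3LYP-D3(BJ)/def2-SVP in the gas phase came out 12.1 kcal/mol too high. Beyond the saddle point the ring closes, and the whole step comes with a -39.8 kcal/mol reaction energy in electronic energy between the separate, relaxed molecules of the two sides at PBE0-D3(BJ)/def2-TZVP//B3LYP-D3(BJ)/def2-SVP in the gas phase.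

The climb can be taken apart into deformation and attraction. On deformation, the electronic distortion energy of partner B at B3LYP-D3(BJ)/def2-SVP in the gas phase, 1.0 kcal/mol, is smaller than that of partner A, 9.9 kcal/mol. Against this stands an electronic interaction energy of -12.9 kcal/mol between the two distorted partners at the transition state at B3LYP-D3(BJ)/def2-SVP in the gas phase. For the frontier orbitals of the two partners, the gap from the HOMO of partner A to the LUMO of partner B at B3LYP-D3(BJ)/def2-SVP, 5.9 eV, is larger than the gap from the HOMO of partner B to the LUMO of partner A at B3LYP-D3(BJ)/def2-SVP, 4.9 eV.

The geometry of the saddle point is the next question. The finished ring has a C9-O7 distance of 1.38 Å at the product end of the path, and the saddle point has a C9-O7 distance of 2.17 Å at the transition state. The forecast of 1.85 Å for C9-O7 came out 0.32 Å too short. For the second new bond, the finished ring has an O6-C8 distance of 1.42 Å at the product end of the path, and the saddle point has an O6-C8 distance of 2.20 Å at the transition state. The forecast of 2.40 Å for O6-C8 came out 0.20 Å too long.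

How far the bonds have come is read from their bond orders, and by bond order is meant the Wiberg bond order in the IAO basis, by charge the IAO charge, at B3LYP-D3(BJ)/def2-SVP. For the two new bonds, the bond order of O6-C8 at the transition state, 0.16, and that of C9-O7, 0.16, are about the same. The forecast that C9-O7 would run well ahead, with O6-C8 far behind, does not hold. The chain of partner A shows C2-C3 with a bond order of 1.17 at the transition state, O6-C2 with a bond order of 1.63 and C3-C9 with a bond order of 1.49. Partner B shows C8-O7 with a bond order of 1.78, and the ketene end of partner A shows C9-O4 with a bond order of 2.08. On average the two forming bonds stand at 15% of their change in bond order, and the step has a synchronicity of 0.96 at the transition state. The blind forecast that the transition state would be early holds: this is an early transition state.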